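Two bonds are exchanged in `[H]/N=[C:6](\C)[CH:1](C)[C:9](C)=[O:3]>>[H]/N=[C:6](\C)[O:3]/[C:9](C)=[CH:1]\C`: C6-O3 forms and C6-C1 breaks. As drawn, the reactant is a ketone whose neighbouring carbon carries a methyl group and an imine group; in the product the imine carbon is bound to oxygen, and the former ketone has become an enol ether with a carbon-carbon double bond. The reacting atoms form a ring of four atoms at the transition state.

The IAO charges on the labelled atoms, at B3LYP-D3(BJ)/def2-SVP, in e, each at the reactant end of the path, at the transition state and at the product end: C6 0.20, 0.34, 0.36; C1 -0.16, -0.22, -0.17; C9 0.39, 0.33, 0.20; O3 -0.41, -0.54, -0.33. O3 is the carbonyl oxygen of the ketone, bound to C9 alone in the reactant and bridging two carbons in the product; of the three places it is at the transition state that O3 is most negative: by 0.13 e against the reactant end of the path, by 0.21 e against the product end. C6 is the imine carbon, which keeps its methyl group and its double bond to nitrogen on both sides of the drawing; the largest shift toward positive charge among the labelled atoms on the way to the transition state is C6's: 0.14 e.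

The Wiberg bond orders (IAO basis, at B3LYP-D3(BJ)/def2-SVP) of the bonds that change, again at the reactant end of the path, the transition state and the product end: C6-O3 0.02, 0.30, 1.04; C6-C1 0.96, 0.23, 0.02; C9-C1 0.93, 1.33, 1.85; C9-O3 1.87, 1.19, 0.94. The migrating imine group is held through C6 to the carbon it leaves and to the oxygen it reaches, and at the transition state C6-C1, which breaks, has gone through 77% of its change in bond order, the most among the bonds that form or break, and C6-O3, which forms, through 27%, the least. The synchronicity at the transition state is 0.52: it is counted only over the bonds that form or break (C6-O3 and C6-C1), not over those that only change their order, and 1 would mean that all of them have gone through the same share of their change in bond order. Reactant end of the path, transition state, product end: in that order, the sum of the Wiberg orders of the changing bonds that end at one atom: O3 (C6-O3 and C9-O3): 1.89, 1.49, 1.98, the transition state's the lowest of the three; C6 (C6-O3 and C6-C1): 0.98, 0.53, 1.06, the transition state's the lowest of the three. Of every 100 labelled atoms, in the steps computed for this set as this one was, that have two or more changing bonds and are more negative at the transition state than at either end of the path, the sum of these bonds' orders is lowest at the transition state, by 0.10 or more against both ends, in 95, neither lowest nor highest by that much in 5, and highest in 0; O3 is one of the 95 with the lowest sum at the transition state. For this shift of the imine group from carbon to oxygen the calculation gives an 82.4 kcal/mol barrier in electronic energy above the minimum at the reactant end of the path at ωB97M-V/def2-TZVP//B3LYP-D3(BJ)/def2-SVP in the gas phase.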